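Student: What has to happen to the bonds in this step, `CN=[C:5]=[N:4]C.Fc1ccc([C:2](=[O:3])[OH:7])cc1>>C/N=[C:5](/[NH:4]C)[O:3][C:2](c1ccc(F)cc1)=[O:7]`?

Tutor: Two bonds have to be made, N4-H7 and C5-O3, and one has to be broken, O7-H7. The step drawn here, read from left to right, is an addition of a carboxylic acid to a carbodiimide over a ring of six, giving the O-acylisourea.

On the left stand two separate molecules. In the carbodiimide `CN=[C:5]=[N:4]C`, the reacting atoms are C5, the central carbon, and N4, one of its two nitrogens, joined by a double bond. In the acid `[O:3]=[C:2]([OH:7])c1ccc(F)cc1`, the reacting atoms are those of the carboxyl group: C2, O3 on a double bond to C2, O7 on a single bond to C2, and H7 on O7. Each nitrogen of the carbodiimide bears a methyl group, and C2 bears a benzene ring with fluorine para to it.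

On the right stands one molecule, `C/N=[C:5](/[NH:4]C)[O:3][C:2](=[O:7])c1ccc(F)cc1`. The former H7 now stands on N4, and N4-C5 drops to a single bond. C5 has two double bonds on the left and one on the right. The two oxygens of the acid exchange roles: O3-C2 drops to a single bond, O3 links C2 to C5, and C2-O7 rises to a double bond. C2 and its two oxygens form an ester group in the product, with O7 as the carbonyl oxygen. All three molecules are neutral as drawn, with no formal charge on any atom.

The two reaction energies told here are taken between the separate, relaxed molecules of the two sides, as the product side's energy less the reactant side's; throughout this class two molecules become one; geometries, harmonic frequencies and energies are all computed at B3LYP-D3(BJ)/def2-SVP in the gas phase. The electronic reaction energy of this step, -21.0 kcal/mol, becomes -18.5 kcal/mol with zero-point energy: the correction amounts to +2.5 kcal/mol. Zero-point energy is what vibrations hold even at absolute zero; one molecule made from two has more vibrations than the two had together. Leaving the class aside and counting all 22,029 computed steps in which two molecules become one, none larger than 28 non-hydrogen atoms, the median correction is +4.5 kcal/mol, four in five from +3.4 kcal/mol to +5.6 kcal/mol; a step of an unknown class can go by this: add 4.5 kcal/mol to its electronic reaction energy, give or take 1.1 kcal/mol. That margin comes from the classes counted, most of them cycloadditions, and holds less often outside them. For the 49 steps counted in this class alone the correction has a median of +2.6 kcal/mol and spans +2.4 kcal/mol to +2.9 kcal/mol in four cases of five; this step's own correction lies inside that range. With the class known, add 2.6 kcal/mol to a further step's electronic reaction energy to get the one with zero-point energy, with a margin of 0.3 kcal/mol, as far as that range reaches from the median; the two margins come from how far the corrections scatter; the error of the level itself is in neither. Here the rule by the count of molecules yields -16.5 kcal/mol and the calculation -18.5 kcal/mol: a gap of 2.0 kcal/mol, outside that rule's margin of 1.1 kcal/mol. The class's rule on this step: -21.0 kcal/mol plus 2.6 kcal/mol gives -18.4 kcal/mol, 0.1 kcal/mol from the computed -18.5 kcal/mol, inside the class's margin of 0.3 kcal/mol; here the class's rule comes nearer.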